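`[O:1]=[CH2:7].C#C[O:3][C:9]#C`

Bonds to keep straight: C7-O3 forms, O1-C9 forms, O3-C9 breaks. The carbonyl bond C7-O1 drops to a single bond in the product.

What that means in the drawings: `[O:1]=[CH2:7]` is the one-carbon carbonyl piece, and `C#C[O:3][C:9]#C` is an ether oxygen, O3, carrying an ethynyl group on each side. C9 is the alkyne carbon attached to O3 on one of those sides. The carbonyl unit slots into that ether link, so the product `C#C[O:3][CH2:7][O:1][C:9]#C` has the methylene C7 sitting between two oxygens, each bearing one ethynyl group. Whole step: `[O:1]=[CH2:7].C#C[O:3][C:9]#C>>C#C[O:3][CH2:7][O:1][C:9]#C`.

At the saddle point the reacting atoms C7, O1, C9 and O3 make up a ring of four atoms. The saddle point and the minima on both sides were optimised at B3LYP-D3(BJ)/def2-SVP; the other levels are single points on those structures.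

Questions for these notes: how high is the barrier for this insertion, and by how much does the number differ once the energy is re-evaluated at each of the other levels?

Convention before any number: energies are given in electronic energy at B3LYP-D3(BJ)/def2-SVP in the gas phase, unless something else is named, and a barrier is counted from the separated molecules.

Shifts, going through the other levels by name. Set against B3LYP-D3(BJ)/def2-SVP, M06-2X/def2-TZVP//B3LYP-D3(BJ)/def2-SVP raises the barrier, counted from the separated molecules, by 6.6 kcal/mol, both in electronic energy in the gas phase. Next level: set against B3LYP-D3(BJ)/def2-SVP, ωB97M-V/def2-TZVP//B3LYP-D3(BJ)/def2-SVP raises the barrier, counted from the separated molecules, by 5.9 kcal/mol, both in electronic energy in the gas phase.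

Now the barriers themselves, same order of levels, for quoting with the level attached: the barrier in electronic energy above the separated molecules in the gas phase, always with the saddle point and the minima on both sides as optimised at B3LYP-D3(BJ)/def2-SVP, comes to 52.4 kcal/mol at B3LYP-D3(BJ)/def2-SVP, 59.0 kcal/mol at M06-2X/def2-TZVP and 58.2 kcal/mol at ωB97M-V/def2-TZVP.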